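Read from the drawing, the step `C=[C:4]=[C:7](O)/[N:5]=[CH:2]\C>>C=[C:4]1[N:5]2[C:7]1(O)[CH:2]2C` has a hydroxyl group on C7, a terminal methylene group on C4, and a methyl group and one hydrogen on C2. The bonds that change in this step: a carbon-carbon bond forms, a carbon-nitrogen bond forms, a carbon-carbon double bond becomes a single bond and a carbon-nitrogen double bond becomes a single bond; the members of its class, steps that start from one molecule, drawn from a public data set and recomputed here, share this pattern. Of a structure only the changing bonds, and which of them have an atom in common, decide on membership; 9 non-hydrogen atoms is the largest member's size. The reactant is one open-chain molecule with no ring, an allene joined through C7 to an imine nitrogen. C4 is double-bonded to its methylene carbon and to C7, C7 is singly bonded to N5, and N5 is double-bonded to C2. C7 and C2 are both bonded to N5, and C4 and N5 are both bonded to C7, so each new bond joins two atoms that share a neighbour. Two bonds form: C7-C2 closes between the hydroxyl-bearing carbon and the imine carbon, and N5-C4 closes between the nitrogen and the central allene carbon. C7-C4 drops to a single bond, and C2-N5 drops to a single bond. The product is bicyclic: one three-membered ring of C4, N5 and C7 and another of C2, N5 and C7 share the C7-N5 bond. N5 now bears three ring bonds, C7 bears three ring bonds and the hydroxyl group, and C4 bears an exocyclic methylene group. Electronic energies in the gas phase, barriers from the minimum at the reactant end of the path; both levels on geometries from B3LYP-D3(BJ)/def2-SVP. This step's barrier is 60.0 kcal/mol at B3LYP-D3(BJ)/def2-SVP and 57.1 kcal/mol at ωB97M-V/def2-TZVP: it moves by -2.9 kcal/mol. The 91 steps of its class computed alike show -2.8 kcal/mol in the median for that change, eight of ten between -6.6 kcal/mol and +1.3 kcal/mol: this step lies inside that span. Here the allowance outweighs the class's median move, -2.8 kcal/mol; take the barrier at B3LYP-D3(BJ)/def2-SVP of a next step computed alike and add the median of its class; the barrier at ωB97M-V/def2-TZVP should lie within 4.1 kcal/mol of that: it held in eight of ten or more of these steps. Taken as it is, this step's barrier at B3LYP-D3(BJ)/def2-SVP misses the one at ωB97M-V/def2-TZVP by 2.9 kcal/mol; with the median added the sum reads 57.2 kcal/mol and misses by 0.1 kcal/mol: within the allowance. This step is one of the 91 steps counted.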